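How high is the barrier in this one step?

The reaction as drawn is `C1CCCN(Cc2ccc(-c3c(-c4cc(c(OC[CH:4]=[CH2:7])[c:5]c4O)C(C)(C)C)onc3C(NCC)=O)cc2)C1>>O1C[C@@H:4]([CH2:7])[c:5]2c1c(C(C)(C)C)cc(-c1c(c(no1)C(NCC)=O)-c1ccc(cc1)CN1CCCCC1)c2O`.

In kind, the step is an attack of an aryl radical on an allyl group that closes a five-membered ring.

Which bonds have to change? Comparing the two drawn sides, C4-C5 forms. C7-C4 becomes a single bond, and C7 carries the open valence in the product. No drawn bond breaks.

What sits on or next to the reacting atoms? In the reactant, C5 is the benzene ring carbon with the open valence. One of its ring neighbours bears the hydroxyl group and the other bears the ether oxygen. That oxygen is tied through a methylene group to C4, and C7 is the terminal carbon of the double bond. A tert-butyl group stands on the ring carbon next to the one bearing the oxygen. In the product, the new ring holds C5, its oxygen-bearing neighbour, the oxygen, the methylene group and C4, while C7 stays outside it.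

How far apart are C4 and C5 at the saddle point, and what has become of the double bond there? The optimised structure shows C4-C5 at 2.43 Å at the transition state and C7-C4 measuring 1.34 Å in the transition state. Beside these stand C7-C4 measuring 1.32 Å at the reactant end of the path, C7-C4 measuring 1.49 Å at the product end of the path and C4-C5 measuring 1.52 Å at the product end of the path.

Now the energies. For these, barriers count from the starting minimum, as gas-phase electronic energy. The origin of geometries and energies is OrbMol v2, a neural network potential. The step comes out with a barrier of 1.3 kcal/mol. The path started from one initial conformer.

And how do the two sides compare? The calculation finds a -38.0 kcal/mol reaction energy, between the two end minima. The potential aims to copy ωB97M-V in def2-TZVPD.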